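`O=C1CC[N+:1](=[CH2:8])[N-:6]1.C[C:2]#[C:5]C(F)F`

Two new bonds have to be made, C8-C2 and N6-C5, and none has to be broken in `O=C1CC[N+:1](=[CH2:8])[N-:6]1.C[C:2]#[C:5]C(F)F>>C[C:2]1=[C:5](C(F)F)[N:6]2C(=O)CC[N:1]2[CH2:8]1`. C8-N1 drops to a single bond. The triple bond C2-C5 ends as a double bond. In `[CH2:8]=[N+:1]1CCC(=O)[N-:6]1`, the drawing places a positive charge on N1 and a negative charge on N6. N6 is bonded to the carbonyl carbon of a five-membered ring, and C8 is a methylene end on N1. In `C[C:2]#[C:5]C(F)F`, C2 bears a methyl group and C5 a difluoromethyl group. C8 joins C2 and N6 joins C5, so these two groups end up on neighbouring ring carbons. The product, `CC1=C(C(F)F)N2C(=O)CCN2C1`, holds two five-membered rings that share the bond between the two nitrogens.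

As drawn, from left to right, this step is a 1,3-dipolar cycloaddition of an azomethine imine to an alkyne.

The drawing fixes the connectivity and leaves the energies open. Which number is meant when one speaks of the barrier of this step? How does that number vary from one level to another on the same structures? And where does the path end in energy?

The setting, unless another is named: electronic energy, ωB97M-V/def2-TZVP//B3LYP-D3(BJ)/def2-SVP, the gas phase, with a barrier measured from the complex of the two partners. This saddle point carries a barrier of 16.8 kcal/mol above the complex of the two partners, in electronic energy at ωB97M-V/def2-TZVP//B3LYP-D3(BJ)/def2-SVP in the gas phase.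

One set of structures, the saddle point and the minima on both sides as optimised at B3LYP-D3(BJ)/def2-SVP, gives a barrier in electronic energy above the complex of the two partners in the gas phase of 14.6 kcal/mol at B3LYP-D3(BJ)/def2-SVP, 15.8 kcal/mol at M06-2X/6-31G(d), 12.5 kcal/mol at PBE0-D3(BJ)/def2-SVP, 16.1 kcal/mol at ωB97X-D/def2-SVP and 16.8 kcal/mol at ωB97M-V/def2-TZVP.

How far does each of three levels move the barrier away from the level that supplied the geometries? From B3LYP-D3(BJ)/def2-SVP to M06-2X/6-31G(d)//B3LYP-D3(BJ)/def2-SVP the barrier, counted from the complex of the two partners, rises by 1.2 kcal/mol; both barriers are in electronic energy in the gas phase. In the same comparison, from B3LYP-D3(BJ)/def2-SVP to PBE0-D3(BJ)/def2-SVP//B3LYP-D3(BJ)/def2-SVP the barrier, counted from the complex of the two partners, falls by 2.1 kcal/mol; both barriers are in electronic energy in the gas phase. The third comparison runs the same way: from B3LYP-D3(BJ)/def2-SVP to ωB97X-D/def2-SVP//B3LYP-D3(BJ)/def2-SVP the barrier, counted from the complex of the two partners, rises by 1.5 kcal/mol; both barriers are in electronic energy in the gas phase.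

What remains is where the step leads. The step has a reaction energy that comes to -50.8 kcal/mol between the minima at the two ends of the path, in electronic energy at ωB97M-V/def2-TZVP//B3LYP-D3(BJ)/def2-SVP in the gas phase. The path shows a reaction energy that comes to -51.2 kcal/mol between the minima at the two ends of the path, in electronic energy at B3LYP-D3(BJ)/def2-SVP in the gas phase.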